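What can be read off the drawing alone? In the reactant `N/[CH:8]=[CH:6]/[C:5](=[O:1])[O:9]O` an amino group sits on C8, C8 is doubly bonded to C6, and C6 is attached to the carbonyl carbon C5. C5 carries the oxygen O1 and also O9, the inner oxygen of a hydroperoxy group. In the product `N[CH:8]([O:9]O)[CH:6]=[C:5]=[O:1]` the hydroperoxy group stands on C8, next to the amino group, and C6, C5 and O1 make up a ketene. Which bonds have to change for that? C8-O9 forms and C5-O9 breaks. C6-C8 drops to a single bond, and C5-C6 rises to a double bond. The reacting atoms O9, C5, C6 and C8 form a ring of four atoms at the transition state.

What would one say without a number at hand? The forecaster reasoned that the lone pair of the amino group would push into the double bond next to it, that these electrons would shift toward C5, and that the hydroperoxy group would leave C5 as a developing anion. It reasoned that O9 would attach to C8 only once that carbon had become iminium-like. C5-O9 should therefore change before C8-O9. The forecaster pictured a single saddle point that would be followed by a stretch in which the oxygen swings over and closes, so that the path would run in two stages. The transition state was expected to lie late, close to an arrangement like a separated ion pair. The forecaster thought that charge separation would be costly in the gas phase, and that the push of the amine and the forming ketene would keep the barrier under that of an unassisted shift of this kind.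

Before any of this is tested, what do the quantities mean? For the bonds, the charges are IAO charges and the bond orders are of Wiberg's kind, in the IAO basis. For the energies, barriers are counted from the minimum at the reactant end of the path; unless something else is named they are given in electronic energy, in the gas phase, at B3LYP-D3(BJ)/def2-SVP.

Where do the two bonds of O9 stand at a point near the reactant end, and what has been paid there? 24% into the stretch of the path in which the bonds change, the electronic energy at B3LYP-D3(BJ)/def2-SVP in the gas phase stands at 19.1 kcal/mol above the minimum at the reactant end of the path; C8-O9 is 2.43 Å long (bond order 0.03), C5-O9 is 1.43 Å long (0.90).

The next thing to know is where the top lies: the transition state lies at 75% of the stretch of the path in which the bonds change. How high is it? The path's own summit is a barrier of 47.6 kcal/mol in electronic energy above the minimum at the reactant end of the path at B3LYP-D3(BJ)/def2-SVP in the gas phase. A second functional on the same geometry yields a barrier of 47.3 kcal/mol in electronic energy above the minimum at the reactant end of the path at ωB97M-V/def2-TZVP//B3LYP-D3(BJ)/def2-SVP in the gas phase. On the height, then, the blind forecast of 37.0 kcal/mol for the barrier in electronic energy above the minimum at the reactant end of the path at B3LYP-D3(BJ)/def2-SVP in the gas phase lies 10.6 kcal/mol under the calculated value.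

Is that summit near one end of the bond changes? The blind forecast that the transition state would be late does not hold: judged by how far the bond changes have come, the transition state is central.

Now the sequence, which asks when each bond of O9 passes the midpoint of its own change. For the one that forms, C8-O9 reaches half of its change at 75% of the stretch of the path in which the bonds change. For the one that breaks, C5-O9 reaches half of its change at 73% of that stretch. As to the sequence, the blind forecast that C5-O9 would change before C8-O9 along the path does not hold: along the path C5-O9 and C8-O9 change together.

Does a separate stretch remain beyond the saddle point? Regarding the shape of the path, the forecast that the path would run in two stages does not hold: the path runs in one stage.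

What is left to look at is the product end, with O9 and its two carbon neighbours: 99% into the stretch of the path in which the bonds change, the electronic energy at B3LYP-D3(BJ)/def2-SVP in the gas phase stands at 36.3 kcal/mol above the minimum at the reactant end of the path; C8-O9 is 1.50 Å long (bond order 0.82), C5-O9 is 2.28 Å long (0.06).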